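`C=[C:6]([N:9]=[C:4]=O)[NH:7]N`

Two bonds carry the step as drawn: N7-C4 forms and N7-C6 breaks. In the reactant `C=[C:6]([N:9]=[C:4]=O)[NH:7]N` the carbon C6 bears three things: a terminal methylene group, the nitrogen N9 of an isocyanate group, and the nitrogen N7 of a hydrazine unit. The isocyanate carbon C4 is bonded to N9 and to an oxygen atom, and it has no bond to N7. In the product `C=[C:6]=[N:9][C:4](=O)[NH:7]N` the hydrazine unit stands on C4, which keeps its oxygen as a carbonyl group. The bond N9-C4 drops to a single bond, and C6-N9 rises to a double bond, so C6 ends as the middle atom of a cumulated chain that runs from the methylene carbon to N9. The whole change is a shift of N7 from C6 across to C4, with N9 as the bridge between the two carbons.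

The four atoms N7, C6, N9 and C4 are the reacting atoms, and at the saddle point they form a ring of four atoms. The saddle point and the minima on both sides of it were optimised at B3LYP-D3(BJ)/def2-SVP in the gas phase; every other level enters as a single point on those geometries.

How high is the barrier for passing the hydrazine nitrogen through this ring? What does each of the other levels make of the same saddle point? What does the step cost or return between its two minima?

A convention comes before the energies: what follows is electronic energy at B3LYP-D3(BJ)/def2-SVP in the gas phase wherever nothing else is named, with each barrier counted from the minimum at the reactant end of the path. For the barrier, on the geometries optimised at B3LYP-D3(BJ)/def2-SVP, the saddle point's and those of the minima on both sides, the barrier in electronic energy above the minimum at the reactant end of the path in the gas phase comes to 45.2 kcal/mol at B3LYP-D3(BJ)/def2-SVP, 45.1 kcal/mol at B3LYP/def2-SVP and 45.2 kcal/mol at M06-2X/def2-TZVP.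

The reaction energies come next, in the same order of levels. The geometry's own level yields a reaction energy of 8.5 kcal/mol in electronic energy between the minima at the two ends of the path at B3LYP-D3(BJ)/def2-SVP in the gas phase. The calculation finds a reaction energy of 7.2 kcal/mol in electronic energy between the minima at the two ends of the path at B3LYP/def2-SVP//B3LYP-D3(BJ)/def2-SVP in the gas phase. The remaining single point comes out as a reaction energy of 6.6 kcal/mol in electronic energy between the minima at the two ends of the path at M06-2X/def2-TZVP//B3LYP-D3(BJ)/def2-SVP in the gas phase.

The shifts of the barrier are then taken level by level. Set against B3LYP-D3(BJ)/def2-SVP, B3LYP/def2-SVP//B3LYP-D3(BJ)/def2-SVP moves the barrier, counted from the minimum at the reactant end of the path, by 0.1 kcal/mol, which counts as about the same, both in electronic energy in the gas phase. Set against B3LYP-D3(BJ)/def2-SVP, M06-2X/def2-TZVP//B3LYP-D3(BJ)/def2-SVP moves the barrier, counted from the minimum at the reactant end of the path, by 0.0 kcal/mol, which counts as about the same, both in electronic energy in the gas phase.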